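`C[C:2]1=[C:10](c2ccncc2)[O:7][C:3](=[O:9])[C:6]1=[O:5]`

Take the drawing group by group, the way you would read any substrate before heating it. The starting material is a five-membered ring with one oxygen in it and two carbonyl groups side by side. C2 carries a methyl group, and C10 carries a pyridine ring, joined through the carbon opposite the ring nitrogen. C2 and C10 share the ring double bond. O7 is the ring oxygen, bonded to C10 on one side and to C3 on the other. C3 is a carbonyl carbon bearing O9, and it makes the ring a cyclic ester. Its neighbour C6 is a second carbonyl carbon, bearing O5, and C6 links back to C2.

The step as drawn is `C[C:2]1=[C:10](c2ccncc2)[O:7][C:3](=[O:9])[C:6]1=[O:5]>>C[C:2]([C:10](c1ccncc1)=[O:7])=[C:6]=[O:5].[C-:3]#[O+:9]`.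

The step drawn here, read from left to right, is a loss of carbon monoxide from a furan-2,3-dione to an alpha-oxoketene.

Set the two sides against each other and the bookkeeping is plain. Two bonds break, O7-C3 and C3-C6, and C3 leaves with O9 as `[C-]#[O+]`, with C3-O9 rising to a triple bond. The other atoms stay joined as `C[C:2](=[C:6]=[O:5])[C:10](=[O:7])c1ccncc1`. C2-C10 drops to a single bond, and O7-C10 rises to a double bond, which gives the ketone next to the pyridine ring. C6-C2 rises to a double bond, and C6 becomes the middle carbon of the ketene, still holding O5. The methyl group and the pyridine ring stay on the carbons that carried them.

The forecaster thought the two breaking bonds would differ in character. It reasoned that C3-C6 joins two carbonyl carbons and should be weak and easy to stretch. It argued that O7-C3 should be stiffer because lone-pair donation from O7 into the C3 carbonyl would firm it up. From that one would expect C3-C6 to lengthen first, with O7-C3 giving way afterwards. The forecaster pictured the carbon monoxide unit pivoting about O7 until that bond gave way. It concluded that all of this should pass through a single transition state in one stage, with no intermediate on the way. The forecaster reasoned that a ring of this kind should need heating to come apart, and it guessed a figure for the barrier from that. The forecaster judged that the transition state should stand central. It reasoned that both bonds would need to stretch, and it thought that the release of a stable diatomic should hold the transition state back from a late position.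

Now to the calculated path. Unless something else is named, an energy here is an electronic energy at B3LYP-D3(BJ)/def2-SVP in the gas phase, and a barrier is counted from the minimum at the reactant end of the path. By bond order is meant the Wiberg bond order in the IAO basis.

The bonds to keep an eye on are O7-C3 and C3-C6, the two that hold C3 in the ring. Read their lengths and bond orders side by side on the climb. 26% into the stretch of the path in which the bonds change, the electronic energy at B3LYP-D3(BJ)/def2-SVP in the gas phase stands at 26.7 kcal/mol above the minimum at the reactant end of the path; O7-C3 is 1.83 Å long (bond order 0.49), C3-C6 is 1.79 Å long (0.68).

Which of the two ring bonds moves first? The blind forecast that C3-C6 would change before O7-C3 along the path does not hold: along the path O7-C3 changes before C3-C6. O7-C3 is half changed at 26% of the stretch of the path in which the bonds change, and C3-C6 is half changed at 43% of that stretch. On the shape of the path, the blind forecast that the path would run in one stage holds: the path has a single stage.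

How high is the top of the climb, and where on the path does it stand? The transition state lies at 53% of the stretch of the path in which the bonds change. The blind forecast that the transition state would be central does not hold: judged by how far the bond changes have come, the transition state is late. The climb comes out as a 34.8 kcal/mol barrier in electronic energy above the minimum at the reactant end of the path at B3LYP-D3(BJ)/def2-SVP in the gas phase, alongside a 32.6 kcal/mol barrier in electronic energy above the minimum at the reactant end of the path at ωB97M-V/def2-TZVP//B3LYP-D3(BJ)/def2-SVP in the gas phase. On the height of the climb, the blind forecast of 31.0 kcal/mol for the barrier in electronic energy above the minimum at the reactant end of the path at B3LYP-D3(BJ)/def2-SVP in the gas phase lies 3.8 kcal/mol under the calculated value.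

What do the two ring bonds look like right at the saddle point? 53% into the stretch of the path in which the bonds change, the electronic energy at B3LYP-D3(BJ)/def2-SVP in the gas phase stands at 34.8 kcal/mol above the minimum at the reactant end of the path; O7-C3 is 2.13 Å long (bond order 0.21), C3-C6 is 2.13 Å long (0.32). O7-C3 is further along than C3-C6 at the transition state.

Past the top, the same two lengths and bond orders are the thing to read once more. 98% into the stretch of the path in which the bonds change, the electronic energy at B3LYP-D3(BJ)/def2-SVP in the gas phase stands at 30.6 kcal/mol above the minimum at the reactant end of the path; O7-C3 is 2.48 Å long (bond order 0.07), C3-C6 is 2.69 Å long (0.05). The point at 98% of that stretch is not the path's end: its energy stands 5.9 kcal/mol above the minimum at the product end of the path. The calculation puts the step at a reaction energy of 24.7 kcal/mol in electronic energy between the minima at the two ends of the path at B3LYP-D3(BJ)/def2-SVP in the gas phase. This step's reaction energy is better taken from ωB97M-V/def2-TZVP, which on the same geometries gives +16.5 kcal/mol.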